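At the reactant end of the path stands `[H]/[N:2]=[C:3](/C)C(O)C[CH:4]([NH2:7])[CH3:6]`, an open chain with a nitrogen at each of two carbons. N2 is doubly bonded to C3, and C3 also carries a methyl group and the carbon bearing the hydroxyl group. A methylene links that carbon to C4, which holds the amino nitrogen N7 and the methyl carbon C6. H7 is one of the two hydrogens on N7. The step under discussion is drawn as `[H]/[N:2]=[C:3](/C)C(O)C[CH:4]([NH2:7])[CH3:6]>>[H]/[N:7]=[CH:4]/CC(O)[C:3](C)([NH2:2])[CH3:6]`. Read across the arrow, the drawing demands four changes of connection: C6-C3 forms and N2-H7 forms, while C4-C6 breaks and N7-H7 breaks. C3-N2 drops to a single bond and C4-N7 rises to a double bond. C6 thus passes from C4 to C3, and H7 passes from N7 to N2. The hydroxyl-bearing carbon, the methylene and the methyl group that stays on C3 keep the bonds they have, and at the transition state the reacting atoms C3, N2, H7, N7, C4 and C6 form a ring of six atoms. What remains open is how high the path climbs and how the transition state is placed; the structures alone leave that unanswered.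

Throughout, the charges are IAO charges and the bond orders are of Wiberg's kind, in the IAO basis. Barriers are counted from the minimum at the reactant end of the path; unless something else is named they are given in electronic energy, in the gas phase, at B3LYP-D3(BJ)/def2-SVP. The atoms to look at are C6 and H7, the two that change partner. At 4% of the stretch of the path in which the bonds change the electronic energy at B3LYP-D3(BJ)/def2-SVP in the gas phase is 38.5 kcal/mol above the minimum at the reactant end of the path, with C6-C3 at 2.48 Å (bond order 0.03), N2-H7 at 1.91 Å (0.04), C4-C6 at 1.86 Å (0.90), N7-H7 at 1.02 Å (0.88).

Where does the transition state lie? The transition state lies at 50% of the stretch of the path in which the bonds change. How high does it stand? The climb comes out as a barrier of 82.2 kcal/mol in electronic energy above the minimum at the reactant end of the path at B3LYP-D3(BJ)/def2-SVP in the gas phase. Beside it stands a barrier of 86.9 kcal/mol in electronic energy above the minimum at the reactant end of the path at ωB97M-V/def2-TZVP//B3LYP-D3(BJ)/def2-SVP in the gas phase. How is the transition state to be classed? Judged by how far the bond changes have come at the transition state, 45% on average (under 40% early, over 60% late), the transition state is central; the per cent of the stretch says where it lies on the way, which is another measure. Along the path the bonds change in one stage.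

Of the two bonds that break, how do C4-C6 and N7-H7 stand at the saddle point? At the transition state, N7-H7 is less advanced than C4-C6. And how does C4-C6 stand against N2-H7, the new bond to H7? At the transition state, N2-H7 is less advanced than C4-C6. How does the new bond C6-C3 stand against N7-H7? At the transition state, N7-H7 is less advanced than C6-C3.

Beyond the transition state C6 and H7 remain the atoms to follow. At 100% of the stretch of the path in which the bonds change the electronic energy at B3LYP-D3(BJ)/def2-SVP in the gas phase is 24.8 kcal/mol above the minimum at the reactant end of the path, with C6-C3 at 1.62 Å (bond order 0.97), N2-H7 at 1.02 Å (0.84), C4-C6 at 2.60 Å (0.02), N7-H7 at 1.81 Å (0.09). The point at 100% of that stretch is not the path's end: its energy stands 24.0 kcal/mol above the minimum at the product end of the path. The step has a reaction energy in electronic energy between the minima at the two ends of the path at B3LYP-D3(BJ)/def2-SVP in the gas phase that comes to 0.8 kcal/mol.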